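`CC[N:4]=[N+:3]=[N-:9].C[C:7](C)=[CH2:5]`

You start with a ring of five reacting atoms at the saddle point: N4, N3, N9, C5 and C7. Here is the reaction that brings them into it: `CC[N:4]=[N+:3]=[N-:9].C[C:7](C)=[CH2:5]>>CC[N:4]1[N:3]=[N:9][CH2:5][C:7]1(C)C`. The step drawn here, read from left to right, is a 1,3-dipolar cycloaddition of an azide to an alkene. Take the azide, `CC[N:4]=[N+:3]=[N-:9]`. What does it carry? An ethyl group stands on N4, and that is the one substituent on the chain of three nitrogens. N4 is drawn with a double bond to N3, and N3 with a double bond to N9. N3 bears a formal positive charge, N9 a formal negative charge, and the molecule as a whole is neutral. Now the alkene, `C[C:7](C)=[CH2:5]`. Its double bond joins C7 and C5. C7 carries two methyl groups and no hydrogen, and C5 is a methylene end with two hydrogens. Which atom is joined to which? Two bonds form: N4-C7 forms on one side, and N9-C5 forms on the other. The nitrogen with the ethyl group is joined to the carbon with the two methyl groups, and the terminal nitrogen N9 to the methylene end. What happens to the bonds already there? N4-N3 drops to a single bond, and C7-C5 drops to a single bond. N3-N9 is drawn as a double bond on both sides of the arrow. The product, `CC[N:4]1[N:3]=[N:9][CH2:5][C:7]1(C)C`, has a new ring closed by N4-C7 and N9-C5. In it N4 bears the ethyl group, C7 bears both methyl groups, and the formal charges of the azide are gone. Counted from the separated molecules; in this class two molecules meet at the saddle point; all at B3LYP-D3(BJ)/def2-SVP in the gas phase, the geometries and harmonic frequencies too. Zero-point energy is what a molecule's vibrations keep at absolute zero; a barrier takes in its change from starting point to saddle point. In electronic energy 14.6 kcal/mol, with zero-point energy 15.7 kcal/mol: this reaction's correction comes to +1.1 kcal/mol. 470 reactions of the class are counted: their median correction is +1.1 kcal/mol, and four of five run from +0.9 kcal/mol to +1.4 kcal/mol. A margin of 0.3 kcal/mol around the electronic barrier plus 1.1 kcal/mol took in at least four in five of these reactions: keep it for a further reaction. Here: 14.6 kcal/mol plus 1.1 kcal/mol makes 15.7 kcal/mol, against 15.7 kcal/mol computed: 0.0 kcal/mol apart, inside the margin.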